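The bonds to be made and broken are read from the labels of `O=[CH:3][CH2:2]O.N[C:6](O)=[O:1]>>N[C:6](O)([O:1][CH:3]=O)[CH2:2]O`: C2-C6 and C3-O1 form, and C2-C3 breaks. In this step a carbon-carbon bond forms, a carbon-oxygen bond forms, a carbon-carbon bond breaks and a carbon-oxygen double bond becomes a single bond; the steps of its class, steps that start from two molecules, taken from a public data set and computed anew, all share this pattern of bonds between the same elements. For the class it counts which bonds change and which of them share an atom, nothing else in the molecules; no member has more than 10 non-hydrogen atoms. The first molecule is glycolaldehyde. Its C3 is the aldehyde carbon, bearing one hydrogen and a doubly bonded oxygen, and its C2 is a methylene carbon bearing a hydroxyl group. The second molecule is carbamic acid, whose single carbon, C6, bears an amino group, a hydroxyl group and the doubly bonded O1. Neither molecule contains a ring. The four reacting atoms come from two adjacent pairs, C2 and C3 in the aldehyde, C6 and O1 in the acid, and the step exchanges their partners: C3 passes from C2 to O1, and C2 attaches to C6. At the saddle point C2, C3, O1 and C6 form a ring of four atoms. In the product, C6 is a saturated carbon bearing a hydroxymethyl group through C2, and O1 joins it to C3, which with its hydrogen and doubly bonded oxygen is now a formyl group on oxygen, the end of a formate ester. Gas phase, electronic energies, barriers from the separated molecules; the geometries come from B3LYP-D3(BJ)/def2-SVP. At B3LYP-D3(BJ)/def2-SVP this step's barrier is 62.9 kcal/mol, at ωB97M-V/def2-TZVP 69.9 kcal/mol: a move by +7.0 kcal/mol. In its class, 73 steps computed alike, the same change comes to +3.8 kcal/mol in the median and to between +2.1 kcal/mol and +5.8 kcal/mol in eight of ten: this step lies over the upper end of that span. The barrier at ωB97M-V/def2-TZVP of a next step computed alike is estimated by its barrier at B3LYP-D3(BJ)/def2-SVP with the class's median added, give or take 2.0 kcal/mol: eight of ten or more of the counted steps lay inside. Taken as it is, this step's barrier at B3LYP-D3(BJ)/def2-SVP misses the one at ωB97M-V/def2-TZVP by 7.0 kcal/mol; once the median is added the distance is 3.2 kcal/mol (the sum: 66.7 kcal/mol): outside the allowance. This step is one of the 73 steps counted.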